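What the forecaster could see was the pair of drawn structures, the bonds that change, the level and the medium, but it saw nothing of the calculation's numbers. The step is drawn as `FC(F)(F)[C:2]#[N+:7][S-:9].CC[C:3]#[C:5]C(=O)OC>>CC[c:3]1[s:9][n:7][c:2](C(F)(F)F)[c:5]1C(=O)OC`. The step drawn here, read from left to right, is a 1,3-dipolar cycloaddition of a nitrile sulfide to an alkyne. Partner A is `FC(F)(F)[C:2]#[N+:7][S-:9]`, which bears C2, N7 and S9, and partner B is `CC[C:3]#[C:5]C(=O)OC`, which bears C3 and C5.

In partner A, C2 carries the trifluoromethyl group and is triple-bonded to N7, and N7 is bonded to the terminal S9. In partner B, the triple bond joins C3, which carries the ethyl group, to C5, which carries the ester group. Two bonds form, C2-C5 and S9-C3. The product as drawn holds a five-membered ring of sulfur, nitrogen and three carbons.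

The forecaster reasoned that the trifluoromethyl group would leave the dipole a poor donor. It reasoned that the ester group would make the alkyne a poor donor as well. The forecaster concluded that no single orbital pairing would then dominate, and that this would keep the barrier from being very low. The forecaster argued that partner A would still be a reactive dipole, mistakenly crediting it with a weak carbon-sulfur triple bond, when the triple bond in fact joins C2 to N7. It thought that the large and polarizable sulfur would reach the alkyne carbon at long range. The forecaster inferred a definite barrier from these opposing arguments.

For the new bonds, the forecaster expected C2-C5 to be the more advanced because two small carbon atoms would meet there and because it mistook C5 for the more electrophilic end of the alkyne, which is in fact C3, the carbon β to the ester group. It expected S9-C3 to stand longer because sulfur would be larger and its bond to carbon would be longer even when complete. The forecaster reasoned that a strongly exothermic reaction would reach its transition state well before the midpoint. Both partners should then be only slightly distorted from their linear geometries, and the position should be early.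

The level is B3LYP-D3(BJ)/def2-TZVP//B3LYP-D3(BJ)/def2-SVP in the gas phase and the energies are given in electronic energy, unless something else is named; a barrier is counted from the separated molecules. The saddle point between the reactants and the product carries a single imaginary frequency of 281i cm-1. The climb to it comes out as a 5.0 kcal/mol barrier in electronic energy above the separated molecules at B3LYP-D3(BJ)/def2-TZVP//B3LYP-D3(BJ)/def2-SVP in the gas phase. The blind forecast of 12.0 kcal/mol for the barrier in electronic energy above the separated molecules at B3LYP-D3(BJ)/def2-TZVP//B3LYP-D3(BJ)/def2-SVP in the gas phase lies 7.0 kcal/mol over the calculated value.

The energy of that saddle point can be split by partner. The electronic distortion energy of partner B at B3LYP-D3(BJ)/def2-SVP in the gas phase, 8.1 kcal/mol, is smaller than that of partner A, 10.1 kcal/mol. Against this cost stands an electronic interaction energy of -16.8 kcal/mol between the two distorted partners at the transition state at B3LYP-D3(BJ)/def2-SVP in the gas phase. The step as a whole carries a reaction energy of -88.6 kcal/mol in electronic energy between the separate, relaxed molecules of the two sides at B3LYP-D3(BJ)/def2-TZVP//B3LYP-D3(BJ)/def2-SVP in the gas phase.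

The geometry comes next. The optimised saddle structure has C2-C5 measuring 2.35 Å at the transition state. The forecast of 2.25 Å for C2-C5 is 0.10 Å shorter than the calculated value and counts as a hit. At the sulfur end, the same structure has S9-C3 measuring 2.80 Å. The forecast of 2.55 Å for S9-C3 is 0.25 Å shorter than the calculated value. The finished ring has C2-C5 measuring 1.44 Å at the product end of the path and S9-C3 measuring 1.73 Å.

How far have the bonds come at the saddle point? By bond order is meant the Wiberg bond order in the IAO basis, by charge the IAO charge, at B3LYP-D3(BJ)/def2-SVP. The two new bonds appear with C2-C5 with a bond order of 0.20 at the transition state and S9-C3 with a bond order of 0.20. Beside them stand C2-N7 with a bond order of 2.19 and C5-C3 with a bond order of 2.52. C2-C5 has made 17% of its change in bond order, and S9-C3 has made 16% of its change in bond order. On average the two forming bonds stand at 16% of their change in bond order, with a synchronicity of 0.98 at the transition state. At the transition state, C2-C5 and S9-C3 are about equally far along. In the motion across the saddle point, C2-C5 makes up 72% of the stretching of the two forming bonds in the imaginary mode, and S9-C3 makes up 28% of the stretching of the two forming bonds in the imaginary mode. The path runs in one stage. The blind forecast that the transition state would be early holds: the saddle point is early. For steps much like this one the more reliable ωB97M-V/def2-TZVP puts the reaction energy about 12 kcal/mol lower than B3LYP-D3(BJ)/def2-TZVP does, which would make it about -101 kcal/mol for this step.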